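One group changes, and nothing else does. The alkyne `C#CCC(=O)OCC` has an ethoxycarbonyl group on its methylene carbon. The alkyne `C#CCF` has a fluoro group in that place. The partner in both members is `CCC(C)=[N+]=[N-]`.

I write the two reactions out. The ethoxycarbonyl member is `CC[C:7](C)=[N+:6]=[N-:5].CCOC(=O)C[C:8]#[CH:2]>>CCOC(=O)C[C:8]1=[CH:2][C@@:7](C)(CC)[N:6]=[N:5]1`. The fluoro member is `CC[C:7](C)=[N+:6]=[N-:5].FC[C:8]#[CH:2]>>CC[C@:7]1(C)[N:6]=[N:5][C:8](CF)=[CH:2]1`. Two bonds form: C7-C2 and N5-C8. The carbon C7 of the diazo compound joins the alkyne's terminal carbon C2, and N5 joins the inner alkyne carbon C8. C7-N6 drops to a single bond, and C2-C8 drops from a triple to a double bond. A five-membered ring closes.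

Now I place the change. C8 takes on a new bond. The methylene carbon attached to C8 forms no new ring bond, and the group stands on that methylene. I count the group as one atom removed from a reacting atom.

That gives me my questions. How high is the barrier in each member? What is the charge at C8, the reacting atom nearest the group? How far have the new bonds come? Where does each reaction end?

I take the barriers now, and I fix the convention for them: unless something else is named, an energy here is an electronic energy at ωB97M-V/def2-TZVP on geometries from B3LYP-D3(BJ)/def2-SVP in the gas phase and a barrier is counted from the separated molecules. In the calculation, going from the fluoro member to the ethoxycarbonyl member raises the barrier in electronic energy above the separated molecules at ωB97M-V/def2-TZVP//B3LYP-D3(BJ)/def2-SVP in the gas phase by 3.7 kcal/mol, from 7.7 kcal/mol to 11.4 kcal/mol.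

Next I look at each transition state in turn. One more convention comes in here: the bond orders are of Wiberg's kind, in the IAO basis and the charges are IAO charges, at B3LYP-D3(BJ)/def2-SVP. I begin on the side of the group, at C8. The optimised structures have -0.08 e on C8 at the transition state of the fluoro member and -0.06 e on C8 at the transition state of the ethoxycarbonyl member.

Then I move to the bonds themselves, N5-C8 and then C7-C2, and to the other atoms at their ends. How far has each bond come, and what charge sits on C7, N5 and C2? The two members are about the same in the share of its change in bond order that C7-C2 has made, the share of its change in bond order that N5-C8 has made, the charge on C7, the charge on N5 and the charge on C2, all at the transition state.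

Where on the path does each saddle point stand? The transition state is early in both members.

I turn to the end of the path, the finished ring in each member. The calculation has it this way: the reaction energy in electronic energy between the separate, relaxed molecules of the two sides at ωB97M-V/def2-TZVP//B3LYP-D3(BJ)/def2-SVP in the gas phase for the fluoro member, -62.6 kcal/mol, and that for the ethoxycarbonyl member, -62.9 kcal/mol, are about the same.

One check remains, the barriers from the method behind the geometries. The barrier in electronic energy above the separated molecules at B3LYP-D3(BJ)/def2-SVP in the gas phase for the fluoro member, 4.7 kcal/mol, is lower than that for the ethoxycarbonyl member, 8.7 kcal/mol.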